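`CC(C)[C:3]1=[C:5](C)[CH2:2][S@@:6](=O)[O:7][CH2:9]1>>CC(C)[C:3]([C:5](C)=[CH2:2])=[CH2:9].O=[S:6]=[O:7]`

`COC(=O)[C:3]1=[C:5](C)[CH2:2][S@@:6](=O)[O:7][CH2:9]1>>COC(=O)[C:3]([C:5](C)=[CH2:2])=[CH2:9].O=[S:6]=[O:7]`

The pair shown is made of two reactions of a single class: each time, from left to right as drawn, a retro-hetero-Diels-Alder loss of sulfur dioxide from a sultine to a diene.

The one change between the isopropyl member and the methoxycarbonyl member is the group on C3: isopropyl in the one, methoxycarbonyl in the other. On the left-hand side of each reaction stands a single molecule, a six-membered ring that runs through C3, C5, C2, S6, O7 and C9 and back to C3, with a double bond between C3 and C5. On the right-hand side stand two molecules: a diene with the carbon chain C9, C3, C5, C2, and sulfur dioxide, which holds S6 and O7. C2-S6 breaks and C9-O7 breaks, which opens the ring and separates the two molecules. C2-C5 rises to a double bond, C3-C9 rises to a double bond, O7-S6 rises to a double bond, and C5-C3 drops to a single bond. Every bond of the right-hand side joins atoms that are already bonded on the left-hand side, so no new connection between atoms appears. On the left-hand side the changed group sits on C3, a ring carbon of the double bond; on the right-hand side it sits on C3, an inner carbon of the diene. C3 is itself an atom whose bonds change, and it stands next to C9, which loses O7.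

Structures are not part of the comparison: reactants and products are those optimised at B3LYP-D3(BJ)/def2-SVP for both levels; neither the kind of energy nor the medium changes: each number is an electronic reaction energy in the gas phase; a reaction energy is, for both members, the difference between the separate, relaxed molecules of the two sides, left-hand side subtracted from right-hand side; lower means more negative or less positive, and a lower member is named only where the two differ by more than 1.0 kcal/mol. For the reaction energy at M06-2X/def2-TZVP the calculation returns 12.8 kcal/mol for the isopropyl member and 11.5 kcal/mol for the methoxycarbonyl member: a difference of 1.3 kcal/mol, and the methoxycarbonyl member lies lower. The isopropyl member has a reaction energy of 10.3 kcal/mol at ωB97M-V/def2-TZVP, the methoxycarbonyl member one of 9.9 kcal/mol; the two differ by 0.4 kcal/mol: too close to call. The difference, the methoxycarbonyl member's reaction energy less the isopropyl member's, is itself a reaction energy: that of a formal exchange, the methoxycarbonyl member's reaction run forwards and the isopropyl member's run backwards. On going from M06-2X/def2-TZVP to ωB97M-V/def2-TZVP the reaction energy of the isopropyl member shifts by -2.5 kcal/mol, the one of the methoxycarbonyl member by -1.6 kcal/mol; the difference reads -1.3 kcal/mol at M06-2X/def2-TZVP and -0.4 kcal/mol at ωB97M-V/def2-TZVP and so changes by 0.9 kcal/mol. The count for this class covers 306 pairs built from 266 reactions: 0.2 kcal/mol is the median size of a difference's change, 1.9 kcal/mol that of a reaction energy's shift; in eight pairs out of ten the change is 0.7 kcal/mol or less; for the 133 pairs that can be ranked at M06-2X/def2-TZVP, the ranking at ωB97M-V/def2-TZVP is the same in 118, reversed in none and too close to call in 15; the pairs counted for the class include this pair. Given a further pair from this class, take the difference as it stands at M06-2X/def2-TZVP and use that value at ωB97M-V/def2-TZVP: eight pairs out of ten stay within 0.7 kcal/mol; the lower member stays the lower in 118 of 133 pairs that can be ranked; a difference changes by 0.2 kcal/mol in the median, a reaction energy on its own shifts by 1.9 kcal/mol: at least twice as much; whether either level is right in itself, these counts do not say. Held against that rule, this pair's difference changes by 0.9 kcal/mol, outside the rule's 0.7 kcal/mol; and a ranking is possible at M06-2X/def2-TZVP (the methoxycarbonyl member lower) but not at ωB97M-V/def2-TZVP.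

How often such an estimate holds was counted on some computed cases of the class; for further cases it may hold less often.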